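`CO[B-:6](OC)([CH2:2]C#N)[O:8][OH:9]`

Start with what the drawing shows. B6 carries four groups: two methoxy groups, the methylene carbon C2, and the peroxide oxygen O8. C2 in turn bears a cyano group, and O8 is joined to O9, which carries the one hydrogen of the peroxide end. B6 holds the formal negative charge on both sides of the arrow. The step as drawn: `CO[B-:6](OC)([CH2:2]C#N)[O:8][OH:9]>>CO[B-:6](OC)([O:8][CH2:2]C#N)[OH:9]`. The step drawn here, read from left to right, is a 1,2-shift of a carbon group from boron to oxygen in the hydroperoxide adduct of a boronic ester or a borane, the kind of step met in its oxidation.

Now the bookkeeping, straight from the labels. C2-O8 forms and B6-O9 forms; C2-B6 breaks and O8-O9 breaks. So two bonds form and two break. C2 goes from B6 to O8, and O9, with its hydrogen, goes onto B6. The cyano group stays on C2, and both methoxy groups stay on B6. On the right B6 carries four oxygens, with O8 now linking B6 to C2.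

Conventions for my later self: unless something else is named, an energy here is an electronic energy at B3LYP-D3(BJ)/ma-def2-SVP (with p functions on hydrogen) in a conductor-like polarizable continuum model of water, and a barrier is counted from the minimum at the reactant end of the path; the geometries were optimised in that medium too. Also, bond orders are Wiberg bond orders in the IAO basis.

Now the path from the reactant end. Keep an eye on the four labelled bonds around C2, B6, O8 and O9. 1% into the stretch of the path in which the bonds change, the electronic energy at B3LYP-D3(BJ)/ma-def2-SVP (with p functions on hydrogen) in a conductor-like polarizable continuum model of water stands at 8.5 kcal/mol above the minimum at the reactant end of the path; C2-O8 is 2.34 Å long (bond order 0.04), B6-O9 is 2.49 Å long (0.02), C2-B6 is 1.84 Å long (0.65), O8-O9 is 1.47 Å long (0.94).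

Where does the transition state lie? The transition state lies at 23% of the stretch of the path in which the bonds change. How high does it stand? The calculation gives a barrier in electronic energy above the minimum at the reactant end of the path at B3LYP-D3(BJ)/ma-def2-SVP (with p functions on hydrogen) in a conductor-like polarizable continuum model of water that comes to 22.5 kcal/mol. Beside that stands a barrier in electronic energy above the minimum at the reactant end of the path at ωB97M-V/def2-TZVP//B3LYP-D3(BJ)/ma-def2-SVP (with p functions on hydrogen) in a conductor-like polarizable continuum model of water that comes to 34.5 kcal/mol.

How far have the four bonds moved at the transition state? The four forming and breaking bonds have made 36% of their change in bond order at the transition state, on average: by that measure (under 40% early, over 60% late) it is early; where it lies on the way, in per cent of the stretch, is another measure. Which has come further there, the breaking C2-B6 or the forming C2-O8? C2-B6 is further along than C2-O8 at the transition state. And O8-O9 against C2-O8? At the transition state, C2-O8 is less advanced than O8-O9.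

As for the shape of the profile, the path runs in two stages through a single transition state, with no minimum between them. Do the bonds change together or one after the other? Along the path C2-B6 changes before C2-O8. Where along the stretch does each bond reach the midpoint of its change? C2-B6 reaches half of its change at 15% of the stretch of the path in which the bonds change, and O8-O9 reaches half of its change at 25% of that stretch. On the forming side, C2-O8 reaches half of its change at 34% of that stretch, and B6-O9 reaches half of its change at 84% of that stretch.

Next, look at C2-O8 and B6-O9, the two new bonds. 98% into the stretch of the path in which the bonds change, the electronic energy at B3LYP-D3(BJ)/ma-def2-SVP (with p functions on hydrogen) in a conductor-like polarizable continuum model of water stands at 55.3 kcal/mol below the minimum at the reactant end of the path; C2-O8 is 1.39 Å long (bond order 1.00), B6-O9 is 1.76 Å long (0.67), C2-B6 is 2.52 Å long (0.01), O8-O9 is 2.44 Å long (0.03). At 98% of that stretch the path is not yet at its end: the energy there lies 16.5 kcal/mol above the minimum at the product end of the path. The step as a whole has a reaction energy in electronic energy between the minima at the two ends of the path at B3LYP-D3(BJ)/ma-def2-SVP (with p functions on hydrogen) in a conductor-like polarizable continuum model of water that comes to -71.8 kcal/mol.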